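One reactant is `[C-:6]#[O+:9]`: a carbon, C6, with a formal negative charge, triply bonded to O9, which carries the formal positive charge. The other reactant is `C#C[C:7](=C)[OH:3]`. Its central carbon C7 bears three groups: an ethynyl group, a terminal methylene group through a double bond, and the hydroxyl oxygen O3.

The product is `C#C[C:7](=C)[C:6](=[O:9])[OH:3]`. Here C6 stands between C7 and O3, and O9 is drawn doubly bonded to C6, so a carboxylic acid group now sits where the hydroxyl group was. Reading one side against the other, C6-C7 forms, C6-O3 forms, and C7-O3 breaks. The ethynyl and methylene groups on C7 are drawn the same on both sides. C6, C7 and O3 make a ring of three atoms at the transition state, and O9 lies outside that ring.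

That leaves several things open. Do the three bonds change in one go, or is there a pause on the way? Which of them moves first? Where on the path does the top of the climb lie, and how high is it?

Two conventions are needed for what comes next. On the bonds, by bond order is meant the Wiberg bond order in the IAO basis. On the energies, barriers are counted from the complex of the two partners; unless something else is named they are given in electronic energy, in the gas phase, at B3LYP-D3(BJ)/def2-SVP.

The shape of the path is the question to settle at the outset. In the calculation, along the path the bonds change in one stage.

Now the path itself, starting near the reactant end. What there is to look at is the triangle of C6, C7 and O3: how close C6 stands to each of its two future neighbours, and what is left of the old carbon-oxygen bond. The computed path shows that 25% into the stretch of the path in which the bonds change, the electronic energy at B3LYP-D3(BJ)/def2-SVP in the gas phase stands at 44.9 kcal/mol above the complex of the two partners; C6-C7 is 1.84 Å long (bond order 0.36), C6-O3 is 2.09 Å long (0.16), C7-O3 is 1.46 Å long (0.90).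

Which contact of C6 is the one that changes ahead of the other? As for the two new bonds, along the path C6-C7 changes before C6-O3. For the new carbon-carbon bond set against the breaking bond, along the path C6-C7 changes before C7-O3.

The next thing to look at is the same triangle further on, where the energy is at its top. Where does that top lie? On this scale, the transition state lies at 49% of the stretch of the path in which the bonds change. Right beside it, 50% into the stretch of the path in which the bonds change, the electronic energy at B3LYP-D3(BJ)/def2-SVP in the gas phase stands at 67.6 kcal/mol above the complex of the two partners; C6-C7 is 1.54 Å long (bond order 0.86), C6-O3 is 1.86 Å long (0.46), C7-O3 is 1.71 Å long (0.49).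

How high is the climb, then? The optimised saddle point stands for a barrier of 67.6 kcal/mol in electronic energy above the complex of the two partners at B3LYP-D3(BJ)/def2-SVP in the gas phase. A single-point energy on the same geometries yields a barrier of 74.1 kcal/mol in electronic energy above the complex of the two partners at ωB97M-V/def2-TZVP//B3LYP-D3(BJ)/def2-SVP in the gas phase.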